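`Clc1ccccc1/[CH:5]=[S+:1]/[O-:3].CS[CH:6]=[CH2:2]`

Question: follow this reaction along its path from the two reactants to the cyclic product, and state the height of its barrier and the place of its transition state.

The ring in which the bonds change holds five atoms: C5, S1, O3, C2 and C6. The reaction as drawn is `Clc1ccccc1/[CH:5]=[S+:1]/[O-:3].CS[CH:6]=[CH2:2]>>CS[C@H:6]1[C@@H:5](c2ccccc2Cl)[S:1][O:3][CH2:2]1`. As drawn, from left to right, this step is a 1,3-dipolar cycloaddition of a sulfine (a thiocarbonyl oxide) to an alkene.

In the sulfine `[O-:3]/[S+:1]=[CH:5]/c1ccccc1Cl`, C5 carries a hydrogen and a phenyl ring with a chlorine atom on the carbon next to the point of attachment, and C5 is doubly bonded to S1; S1 bears a formal positive charge and O3, bonded to S1, a formal negative charge. In the alkene `[CH2:2]=[CH:6]SC`, C6 carries the methylthio group and is doubly bonded to the methylene end C2. Two bonds form, C5-C6 and O3-C2. C5-S1 drops to a single bond, and C6-C2 drops to a single bond as well. In the product `CS[C@@H:6]1[CH2:2][O:3][S:1][C@@H:5]1c1ccccc1Cl`, S1 is bonded to C5 and O3, O3 to C2, C2 to C6 and C6 to C5, and the formal charges are gone. C6 still carries the methylthio group and C5 the chlorophenyl group. The chlorine atom and the sulfur of the methylthio group stand outside the ring.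

What follows is electronic energy at B3LYP-D3(BJ)/def2-SVP in the gas phase wherever nothing else is named, with each barrier counted from the complex of the two partners. By bond order is meant the Wiberg bond order in the IAO basis.

The atoms to look at along the path are C5 and C6 on one side and O3 and C2 on the other. 3% into the stretch of the path in which the bonds change, the electronic energy at B3LYP-D3(BJ)/def2-SVP in the gas phase stands at 5.3 kcal/mol above the complex of the two partners; C5-C6 is 2.77 Å long (bond order 0.04), O3-C2 is 2.52 Å long (0.07).

Where does the transition state lie? The transition state lies at 48% of the stretch of the path in which the bonds change. How far have the bond changes come there? Judged by how far the bond changes have come at the transition state, 38% on average (under 40% early, over 60% late), the transition state is early; the per cent of the stretch says where it lies on the way, which is another measure. How high is the barrier? The climb comes out as a barrier of 15.4 kcal/mol in electronic energy above the complex of the two partners at B3LYP-D3(BJ)/def2-SVP in the gas phase. Beside it stands a barrier of 24.2 kcal/mol in electronic energy above the complex of the two partners at ωB97M-V/def2-TZVP//B3LYP-D3(BJ)/def2-SVP in the gas phase. The path runs in one stage.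

Beyond the transition state the bonds to look at are again C5-C6 and O3-C2. 75% into the stretch of the path in which the bonds change, the electronic energy at B3LYP-D3(BJ)/def2-SVP in the gas phase stands at 1.1 kcal/mol above the complex of the two partners; C5-C6 is 2.07 Å long (bond order 0.65), O3-C2 is 1.64 Å long (0.82). At 75% of that stretch the path is not yet at its end: the energy there lies 30.8 kcal/mol above the minimum at the product end of the path. The step has a reaction energy in electronic energy between the minima at the two ends of the path at B3LYP-D3(BJ)/def2-SVP in the gas phase that comes to -29.7 kcal/mol.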